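The forecaster thought of a ring the moment it saw this drawing: `C[C:1]([O:4][C@H:7](c1ccc(Cl)cc1)[CH:5]=[CH2:8])=[CH2:6]>>C[C:1](=[O:4])[CH2:6][CH2:8]/[CH:5]=[CH:7]/c1ccc(Cl)cc1`. The step drawn here, read from left to right, is a Claisen-type [3,3]-sigmatropic rearrangement of an allyl vinyl or allyl aryl ether, sulfide or amine.

In the reactant, O4 links C1 to C7. C1 carries a methyl group and a double bond to C6. C7 carries a benzene ring with a chlorine on it and is also joined to C5, and C5 is double-bonded to C8. Walking from O4 through C1 and C6, then over to C8, C5 and C7 and back to O4, one counts six atoms. C6-C8 forms and O4-C7 breaks. C1-O4 rises to a double bond and C7-C5 rises to a double bond, while C6-C1 drops to a single bond and C5-C8 drops to a single bond.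

The forecaster pictured all six atoms passing through one cyclic transition state. The forecaster argued that a boat arrangement would cost some energy next to a chair. It expected the boat barrier to sit above the chair value. It reasoned that the methyl group on C1 would help the carbonyl character growing at the oxygen end. It reasoned that the ring on C7 would spread out the partial positive or radical character gathering there as the carbon-oxygen bond stretched. The forecaster concluded that both effects would tilt the step toward bond breaking. Breaking O4-C7 should then be cheaper, and that saving should offset part of the boat cost. The forecaster expected O4-C7 to be well extended at the transition state, with C6-C8 still long. The forecaster reasoned that a strong carbonyl replacing a carbon-oxygen single bond would make the step strongly exergonic, so the transition state should not be late. The forecaster judged that breaking and making would be roughly balanced, and it concluded that the transition state would be central. The forecaster concluded with one figure for the free energy barrier of the boat path and one distance each for C6-C8 and O4-C7.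

Now the calculation, beginning with the carbon-oxygen bond that has to go. The starting ether has an O4-C7 distance of 1.42 Å at the reactant end of the path. The saddle point carries a single imaginary frequency of 304i cm-1. The optimised structure there has an O4-C7 distance of 1.99 Å at the transition state. The forecast of 1.98 Å for O4-C7 was 0.01 Å too short, which counts as a hit.

Across the ring sits the new bond, with a C6-C8 distance of 2.61 Å. The forecast of 2.35 Å for C6-C8 was 0.26 Å too short. The product has a C6-C8 distance of 1.53 Å at the product end of the path.

The motion through the saddle point is shared between the two bonds. O4-C7 makes up 52% of the stretching of the two forming and breaking bonds in the imaginary mode, and C6-C8 makes up 48% of the stretching of the two forming and breaking bonds in the imaginary mode.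

For the bookkeeping of bonds and atoms, charges are IAO charges and bond orders are Wiberg bond orders in the IAO basis, at B3LYP-D3(BJ)/def2-SVP. The two bonds that change outright appear as C6-C8 with a bond order of 0.21 at the transition state and O4-C7 with a bond order of 0.38. The saddle point also has C1-O4 with a bond order of 1.35 and C7-C5 with a bond order of 1.30. Beside them stand C6-C1 with a bond order of 1.54 and C5-C8 with a bond order of 1.64.

Three ring atoms can be followed along the way. The oxygen starts with a charge of -0.34 e on O4 at the reactant end of the path and then carries a charge of -0.46 e on O4 at the transition state. The methylene end of the vinyl group starts with a charge of -0.40 e on C6 at the reactant end of the path and then carries a charge of -0.34 e on C6 at the transition state. The methylene end of the allyl group starts with a charge of -0.29 e on C8 at the reactant end of the path and then carries a charge of -0.22 e on C8 at the transition state.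

How far has each bond come? O4-C7 stands at 60% of its change in bond order. C6-C8 stands at 21% of its change in bond order. By this measure, breaking is further ahead of making than the forecaster's guess of a rough balance suggested. On average the two forming and breaking bonds stand at 40% of their change in bond order, with a synchronicity of 0.52 at the transition state. The blind forecast that the transition state would be central holds: this is a central transition state. At the transition state, O4-C7 is further along than C6-C8, and along the path O4-C7 changes before C6-C8. The path has a single stage.

That leaves the energy. Unless something else is named, an energy here is a free energy (harmonic, 1 atm) at ωB97M-V/def2-TZVP on geometries from B3LYP-D3(BJ)/def2-SVP in the gas phase and a barrier is counted from the minimum at the reactant end of the path. The path computed for this step runs through the boat saddle point. From one end of the path to the other, the step has a -23.2 kcal/mol reaction energy in free energy (harmonic, 1 atm) between the minima at the two ends of the path at ωB97M-V/def2-TZVP//B3LYP-D3(BJ)/def2-SVP in the gas phase. The price of reaching the saddle point is a barrier that comes to 31.3 kcal/mol in free energy (harmonic, 1 atm) above the minimum at the reactant end of the path at ωB97M-V/def2-TZVP//B3LYP-D3(BJ)/def2-SVP in the gas phase. The blind forecast of 29.0 kcal/mol for the barrier in free energy (harmonic, 1 atm) above the minimum at the reactant end of the path at ωB97M-V/def2-TZVP//B3LYP-D3(BJ)/def2-SVP in the gas phase was 2.3 kcal/mol too low.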